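`ClC=[C:5]=[O:3].C[C:4](C)=[C:7]=O`

Two sets of groups can be read off the structures as drawn: a chlorine and a hydrogen on the carbon next to C5 in one ketene, and two methyl groups on C4 in the other: `ClC=[C:5]=[O:3].C[C:4](C)=[C:7]=O>>C[C:4]1(C)/[C:5](=C/Cl)[O:3][C:7]1=O`. The step drawn here, read from left to right, is a [2+2] cycloaddition of two ketenes to a 4-alkylidene beta-lactone (the diketene type). The first molecule is chloroketene. Its central carbon, C5, carries a double bond to O3 and a double bond to the carbon that bears the chlorine and the hydrogen. The second molecule is dimethylketene. Its C4 carries the two methyl groups and a double bond to C7, and C7 carries a double bond to an unlabelled oxygen atom. Neither molecule holds a ring or a formal charge. Two bonds form, and each joins an atom of one ketene to an atom of the other. C4-C5 forms between the methyl-bearing carbon of dimethylketene and the central carbon of chloroketene. C7-O3 forms between the central carbon of dimethylketene and the oxygen of chloroketene. C4-C7 drops to a single bond. C5-O3 drops to a single bond. The double bond from C5 to the chlorine-bearing carbon is drawn on both sides of the arrow, as is the double bond from C7 to its unlabelled oxygen. New in the product is a four-membered ring that runs through C4, C5, O3 and C7 in that order, with the carbonyl group at C7 and the chlorine-bearing carbon outside the ring on C5. Barriers from the separated molecules, in electronic energy, in the gas phase, on geometries optimised at B3LYP-D3(BJ)/def2-SVP. Between B3LYP-D3(BJ)/def2-SVP and B3LYP-D3(BJ)/def2-TZVP this step's barrier moves by +1.7 kcal/mol: from 8.8 kcal/mol to 10.5 kcal/mol. That move has a median of +2.5 kcal/mol in its class (266 steps computed alike) and runs from +1.2 kcal/mol to +3.4 kcal/mol in eight of ten: this step lies inside that span. In eight of ten or more of these steps the class's median, added to the barrier at B3LYP-D3(BJ)/def2-SVP, gave the barrier at B3LYP-D3(BJ)/def2-TZVP to within 1.3 kcal/mol: on a next step of the class computed alike allow for that much. Tried on this step: 11.3 kcal/mol expected, 10.5 kcal/mol found at B3LYP-D3(BJ)/def2-TZVP: off by 0.8 kcal/mol, inside the allowance.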